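`C[CH:5]=[N+:8]=[N-:3].CC1(C)CC(C)(C)[C:2]1=[S:9]`

C5-S9 and N3-C2 are the two bonds to make in `C[CH:5]=[N+:8]=[N-:3].CC1(C)CC(C)(C)[C:2]1=[S:9]>>CC1(C)CC(C)(C)[C:2]12[N:3]=[N:8][C@@H:5](C)[S:9]2`. As drawn, from left to right, this step is a 1,3-dipolar cycloaddition of a diazo compound to a thiocarbonyl group. Nothing breaks outright as drawn: C5-N8 drops to a single bond, and S9-C2 drops to a single bond. The diazo compound, `C[CH:5]=[N+:8]=[N-:3]`, is diazoethane: C5 carries a hydrogen and a methyl group, N8 in the middle of the chain bears the formal positive charge, and N3 at its end bears the formal negative charge. The thioketone, `CC1(C)CC(C)(C)[C:2]1=[S:9]`, is built on a four-membered carbon ring: C2 is the ring carbon doubly bonded to S9, each of its two ring neighbours carries two methyl groups, and the fourth ring atom is a methylene group. The product, `CC1(C)CC(C)(C)[C:2]12[N:3]=[N:8][C@@H:5](C)[S:9]2`, has a new ring through C2, N3, N8, C5 and S9, and the formal charges are gone. C2 is now a spiro carbon bonded to N3 and S9, and C5 is a stereocentre bearing S9, N8, its methyl group and its hydrogen. In this class two molecules meet at the saddle point; its barriers here are measured from the separated molecules, at B3LYP-D3(BJ)/def2-SVP, gas phase, on that level's own geometries and harmonic frequencies. A barrier with zero-point energy is the electronic barrier plus the change in the energy that vibrations retain at absolute zero. This step's barrier goes from 2.1 kcal/mol in electronic energy to 3.6 kcal/mol with zero-point energy: by +1.5 kcal/mol. 44 steps counted for the class: a median correction of +1.4 kcal/mol, four in five between +1.0 kcal/mol and +1.8 kcal/mol; this step's correction lies inside that range. With 1.4 kcal/mol added, the electronic barrier met the barrier with zero-point energy within 0.4 kcal/mol in at least four of five counted steps; the same serves for a further step of the class. Applied here the rule yields 3.5 kcal/mol, the calculation 3.6 kcal/mol; that leaves 0.1 kcal/mol, which is inside the margin.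

How often such an estimate holds was counted on some computed cases of the class; for further cases it may hold less often.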